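As drawn, the structures are `CC[C:4](=O)[O:8]/[CH:9]=[N:7]/c1ccc(C(C)=O)cc1>>CC[C:4](=O)[N:7](c1ccc(C(C)=O)cc1)[CH:9]=[O:8]`. In the reactant, C4 carries an ethyl group and a carbonyl oxygen and is bonded to O8. O8 sits on C9, a carbon with one hydrogen that is doubly bonded to N7. N7 carries a benzene ring with an acetyl group para to it. In the product, N7 bears C4, C9 and the ring, and C9 is a formyl carbon. N7-C4 forms, O8-C4 breaks, C9-O8 rises to a double bond and C9-N7 drops to a single bond. As drawn, from left to right, this step is a Mumm rearrangement.

From these structures one would expect N7 to attack C4 and O8 to leave it within a single cyclic transition state. The forecaster thought the ring in that transition state would add to the barrier. The forecaster argued that the para acetyl group would drain electron density from N7. A weaker nucleophile at N7 should push the barrier up further. For the overall energy change, the forecaster expected a gain from the strong formyl carbonyl at C9. The forecaster reasoned that two acyl groups on N7 would be worth more than the arrangement in the reactant. The electron-poor ring should compete for the lone pair of N7 and trim that gain. The forecaster concluded that the step would be clearly but not hugely downhill.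

Unless something else is named, an energy here is an electronic energy at ωB97M-V/def2-TZVP on geometries from B3LYP-D3(BJ)/def2-SVP in the gas phase and a barrier is counted from the reactant at its lowest located minimum. How high is the saddle point? The calculation finds a 24.4 kcal/mol barrier in electronic energy above the reactant at its lowest located minimum at ωB97M-V/def2-TZVP//B3LYP-D3(BJ)/def2-SVP in the gas phase. The blind forecast of 31.0 kcal/mol for the barrier in electronic energy above the reactant at its lowest located minimum at ωB97M-V/def2-TZVP//B3LYP-D3(BJ)/def2-SVP in the gas phase was 6.6 kcal/mol too high.

The same saddle point can be quoted in other kinds of energy. With zero-point energy it shows a 23.7 kcal/mol barrier in electronic energy with zero-point energy above the reactant at its lowest located minimum at ωB97M-V/def2-TZVP//B3LYP-D3(BJ)/def2-SVP in the gas phase. Enthalpy yields a 23.3 kcal/mol barrier in enthalpy above the reactant at its lowest located minimum at ωB97M-V/def2-TZVP//B3LYP-D3(BJ)/def2-SVP in the gas phase. The harmonic treatment of free energy brings a 24.7 kcal/mol barrier in free energy (harmonic, 1 atm) above the reactant at its lowest located minimum at ωB97M-V/def2-TZVP//B3LYP-D3(BJ)/def2-SVP in the gas phase. With the low modes after Grimme, the result is a 24.3 kcal/mol barrier in free energy (low modes after Grimme, 1 atm) above the reactant at its lowest located minimum at ωB97M-V/def2-TZVP//B3LYP-D3(BJ)/def2-SVP in the gas phase. The standard state of a free energy for dissolved species is the fixed reference concentration to which that free energy refers, in place of a fixed gas pressure. With that reference, the harmonic treatment gives a 24.7 kcal/mol barrier in free energy (harmonic, 1 M) above the reactant at its lowest located minimum at ωB97M-V/def2-TZVP//B3LYP-D3(BJ)/def2-SVP in the gas phase. The low modes after Grimme give a 24.3 kcal/mol barrier in free energy (low modes after Grimme, 1 M) above the reactant at its lowest located minimum at ωB97M-V/def2-TZVP//B3LYP-D3(BJ)/def2-SVP in the gas phase.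

The count can also start elsewhere. Returning to electronic energy, a count from the path's own starting minimum yields a 19.8 kcal/mol barrier in electronic energy above the minimum at the reactant end of the path at ωB97M-V/def2-TZVP//B3LYP-D3(BJ)/def2-SVP in the gas phase.

Where does the step lead? The step has a reaction energy that comes to -13.8 kcal/mol in electronic energy between the minima at the two ends of the path at ωB97M-V/def2-TZVP//B3LYP-D3(BJ)/def2-SVP in the gas phase. It also shows a reaction energy that comes to -15.6 kcal/mol in electronic energy between the minima at the two ends of the path at B3LYP-D3(BJ)/def2-SVP in the gas phase. The calculation adds a reaction energy that comes to -10.9 kcal/mol in electronic energy between the reactant and the product, each at its lowest located minimum at ωB97M-V/def2-TZVP//B3LYP-D3(BJ)/def2-SVP in the gas phase. The blind forecast of -14.0 kcal/mol for the reaction energy in electronic energy between the reactant and the product, each at its lowest located minimum at ωB97M-V/def2-TZVP//B3LYP-D3(BJ)/def2-SVP in the gas phase was 3.1 kcal/mol too low.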